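`COC(=O)[C:1]1=[CH:5][CH:7]=[CH:9][CH2:8][S:4]1>>COC(=O)[C:1](/[CH:5]=[CH:7]\[CH:9]=[CH2:8])=[S:4]`

`C1COC([C:1]2=[CH:5][CH:7]=[CH:9][CH2:8][S:4]2)O1>>C1COC([C:1](=[S:4])/[CH:5]=[CH:7]\[CH:9]=[CH2:8])O1`

As drawn, from left to right, either reaction is a six-electron ring opening of a 2H-thiopyran, in which the bond from sulfur to the saturated ring carbon breaks, to an open-chain thiocarbonyl compound with a cis middle double bond.

The single change between the two structures is the group on C1: a methoxycarbonyl group in the methoxycarbonyl member and a 1,3-dioxolan-2-yl group in the 1,3-dioxolan-2-yl member. The methoxycarbonyl group is a methyl ester, bound through its carbonyl carbon. The 1,3-dioxolan-2-yl group is a five-membered ring with two oxygens, bound through the carbon that stands between them. Apart from that group, both reactants have the same ring of six atoms, one sulfur and five carbons. S4 is bonded to C1 and to the methylene carbon C8, and the ring runs from C1 through C5, C7 and C9 to C8, with double bonds at C5-C1 and C9-C7. In both reactions S4-C8 breaks and no new bond forms between separate atoms. S4-C1 rises to a double bond, C5-C1 drops to a single bond, C7-C5 rises to a double bond, C9-C7 drops to a single bond, and C8-C9 rises to a double bond. The changed group sits on C1, next to S4, the atom that loses a bond. Each product is an open chain that ends in the methylene C8 and carries the thiocarbonyl at C1, with the changed group still on that carbon.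

Either member's barrier starts from the reactant at its lowest located minimum; the numbers compared are barriers at B3LYP-D3(BJ)/def2-SVP in the gas phase; two barriers that lie 1.0 kcal/mol or less apart count as too close to call; one set of geometries, from B3LYP-D3(BJ)/def2-SVP, serves both kinds of energy, and the harmonic frequencies come from there too; zero-point-corrected means that the zero-point energy of the harmonic vibrations is added to the electronic energy.

The methoxycarbonyl member's barrier stands at 28.5 kcal/mol and the 1,3-dioxolan-2-yl member's at 26.8 kcal/mol in electronic energy; the 1,3-dioxolan-2-yl member's is the lower by 1.7 kcal/mol.

In the zero-point-corrected energy one finds a barrier of 27.1 kcal/mol for the methoxycarbonyl member and of 25.3 kcal/mol for the 1,3-dioxolan-2-yl member; the gap is 1.8 kcal/mol, and the lower barrier is the 1,3-dioxolan-2-yl member's.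

The barriers move by -1.4 kcal/mol for the methoxycarbonyl member and by -1.5 kcal/mol for the 1,3-dioxolan-2-yl member between electronic energy and the zero-point-corrected energy: the gap (the 1,3-dioxolan-2-yl member's barrier less the methoxycarbonyl member's) goes from -1.7 kcal/mol to -1.8 kcal/mol and so moves by 0.1 kcal/mol.

With 263 pairs of 242 reactions of this class counted, a barrier's move has a median size of 1.3 kcal/mol, a gap's move one of 0.1 kcal/mol, and eight of ten gaps move by no more than 0.2 kcal/mol; of the 160 pairs whose gap is called in electronic energy, the order in the zero-point-corrected energy is the same in 158, the reverse in none and too close to call in 2; the count takes in this pair too.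

Should a further pair of this class come up, carry the gap over from electronic energy to the zero-point-corrected energy unchanged and allow 0.2 kcal/mol, which covers eight cases of ten; against a gap's 0.1 kcal/mol, a barrier's own median move is 1.3 kcal/mol: twice as much or more; these numbers are on the change of the kind of energy alone, not on how true the harmonic treatment is.

The gap of this pair moves by 0.1 kcal/mol, which lies within the 0.2 kcal/mol that covers eight cases of ten; the order of the two holds, with the 1,3-dioxolan-2-yl member the lower in electronic energy as in the zero-point-corrected energy.

How often such an estimate holds was counted on some computed cases of the class; for further cases it may hold less often.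

B3LYP-D3(BJ)/def2-SVP puts the electronic barriers too low: on the same geometries ωB97M-V/def2-TZVP gives 35.8 kcal/mol for the methoxycarbonyl member and 34.6 kcal/mol for the 1,3-dioxolan-2-yl member.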